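`[CH:4]#[N+:5][CH2-:2].CC(C)(C)[C:1]#[CH:8]>>CC(C)(C)[C:1]1=[CH:8][CH:4]=[N:5][CH2:2]1`

`[CH:4]#[N+:5][CH2-:2].O=[N+]([O-])c1ccc([C:1]#[CH:8])cc1>>O=[N+]([O-])c1ccc([C:1]2=[CH:8][CH:4]=[N:5][CH2:2]2)cc1`

Read from left to right, both reactions drawn here are of one class: each is a 1,3-dipolar cycloaddition of a nitrile ylide to an alkyne.

One group is all that changes between the two drawings: the substituent on C1 of the alkyne is tert-butyl in the tert-butyl member and 4-nitrophenyl in the 4-nitrophenyl member. The partner is the same in both, the parent nitrile ylide. In it, C2 is a methylene carbon with the formal negative charge, N5 carries the formal positive charge, and C4 is a carbon with one hydrogen, triple-bonded to N5. Each alkyne is terminal: C8 bears a hydrogen, C1 bears the group, and C8-C1 is the triple bond. Two bonds form in both reactions, C4-C8 and C2-C1, and none is drawn as breaking. C8-C1 is a double bond in the product. The changed group sits directly on C1, an atom that gains a bond. In the tert-butyl member, the atom attached to C1 is a quaternary carbon with three methyl groups. In the 4-nitrophenyl member, it is a carbon of a benzene ring, with the nitro group on the ring carbon opposite. Each product is a five-membered ring of four carbons and one nitrogen, with one carbon-carbon double bond, one carbon-nitrogen double bond and a ring methylene, and it keeps the member's group as its substituent.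

A barrier means, for both members, the height above the separated molecules; one set of geometries, from B3LYP-D3(BJ)/def2-SVP, serves both levels; gaps of 1.0 kcal/mol or less are left uncalled; the numbers compared are electronic energies in the gas phase. At B3LYP-D3(BJ)/def2-SVP the barrier is 8.9 kcal/mol for the tert-butyl member and 3.3 kcal/mol for the 4-nitrophenyl member; between the two lies a gap of 5.6 kcal/mol, the 4-nitrophenyl member being the lower. At ωB97M-V/def2-TZVP, the tert-butyl member has a barrier of 11.4 kcal/mol and the 4-nitrophenyl member one of 7.3 kcal/mol: the two lie 4.1 kcal/mol apart, and the 4-nitrophenyl member has the lower barrier. Set against B3LYP-D3(BJ)/def2-SVP, ωB97M-V/def2-TZVP moves the tert-butyl member's barrier by +2.5 kcal/mol and the 4-nitrophenyl member's by +4.0 kcal/mol; the gap, the 4-nitrophenyl member's barrier less the tert-butyl member's, goes from -5.6 kcal/mol to -4.1 kcal/mol: a move of 1.5 kcal/mol. For the 164 pairs counted in this class, which 191 reactions make up, a gap moves by 0.4 kcal/mol in the median where a barrier moves by 2.8 kcal/mol (sizes alone), and by 0.7 kcal/mol or less in eight pairs of ten; the order that is called at B3LYP-D3(BJ)/def2-SVP, in 113 pairs, stands at ωB97M-V/def2-TZVP in 85, is turned round in none and is too close to call in 28; the count takes in this pair too. If a further pair of this class is in question, take the gap at B3LYP-D3(BJ)/def2-SVP as the estimate of the gap at ωB97M-V/def2-TZVP, usually to within 0.7 kcal/mol; against a gap's 0.4 kcal/mol, a barrier's own median move is 2.8 kcal/mol: twice as much or more; these numbers are on the change of level alone, not on how true either level is. Worked on this pair: a move of 1.5 kcal/mol, beyond the allowance of 0.7 kcal/mol; the order of the two holds, with the 4-nitrophenyl member the lower at B3LYP-D3(BJ)/def2-SVP as at ωB97M-V/def2-TZVP.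

How often such an estimate holds was counted on some computed cases of the class; for further cases it may hold less often.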